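`CC(=O)[CH:8]=[N+:6]=[N-:4].C[C:9](C)=[N:2]C(F)(F)F`

C8-C9 and N4-N2 are the two bonds that have to be made in `CC(=O)[CH:8]=[N+:6]=[N-:4].C[C:9](C)=[N:2]C(F)(F)F>>CC(=O)[C@@H:8]1[N:6]=[N:4][N:2](C(F)(F)F)[C:9]1(C)C`. No bond breaks outright.

The step drawn here, read from left to right, is a 1,3-dipolar cycloaddition of a diazo compound to an imine.

What are the two molecules on the left? The diazo compound `CC(=O)[CH:8]=[N+:6]=[N-:4]` has a chain of three atoms, C8, N6 and N4, with a double bond C8-N6 and a double bond N6-N4. N6 carries the positive formal charge and N4 the negative one. C8 bears one hydrogen and an acetyl group. The imine `C[C:9](C)=[N:2]C(F)(F)F` has a double bond C9-N2. C9 bears two methyl groups, and N2 bears a trifluoromethyl group.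

What stands on the right? One molecule, `CC(=O)[C@@H:8]1[N:6]=[N:4][N:2](C(F)(F)F)[C:9]1(C)C`: a five-membered ring of two carbons and three nitrogens, with no formal charge on any atom and a double bond between N6 and N4.

What do the new bonds join? C8-C9 joins the diazo carbon to the imine carbon, and N4-N2 joins the end nitrogen of the diazo chain to the imine nitrogen.

What becomes of the other double bonds? C8-N6 drops to a single bond, and C9-N2 drops to a single bond. C8 is a stereocentre in the product, drawn with one configuration.

By reaction energy is meant the difference between the separate, relaxed molecules of the two sides; both levels are run on one set of geometries, from B3LYP-D3(BJ)/def2-SVP; the comparison is of electronic energies in the gas phase. At B3LYP/def2-SVP this step's reaction energy is -5.1 kcal/mol; at B3LYP-D3(BJ)/def2-SVP it is -13.9 kcal/mol: a shift of -8.8 kcal/mol. Among the 68 steps counted for this class, the shift has its median at -7.8 kcal/mol; -9.2 kcal/mol to -6.0 kcal/mol holds eight of ten; this step, one of those counted, lies inside that span. For a further step in this class, the class's rule gives that step's reaction energy at B3LYP-D3(BJ)/def2-SVP as the one at B3LYP/def2-SVP less 7.8 kcal/mol; 1.8 kcal/mol is the margin, as far as that span reaches from the median; such a margin covers the move from one level to the other and says nothing of the error left at the second. For this step the rule yields -5.1 kcal/mol less 7.8 kcal/mol, that is -12.9 kcal/mol, against -13.9 kcal/mol at B3LYP-D3(BJ)/def2-SVP; the difference, 1.0 kcal/mol, is inside the margin.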